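When a computed path lands on my desk, I read the drawing before anything else, and here the drawing is `O=[N+]([O-])c1cccc(-c2cc[c:3]([N:6]=[N+:4]=[N-:8])[n:2]c2)c1>>O=[N+]([O-])c1cccc(-c2cc[c:3]3[n:6][n:4][n:8][n:2]3c2)c1`. On the left stands a pyridine ring. Its ring nitrogen is N2, and the carbon next to it, C3, carries an azide chain: N6 sits on C3, N4 in the middle and N8 at the open end. As drawn, N4 has a formal plus charge and N8 a formal minus charge, and the chain has two double bonds in a row. N2 carries no group at all. Its other ring neighbour is a plain ring carbon with one hydrogen, and the next carbon along holds a phenyl ring with a nitro group in the meta position. Neither the phenyl ring nor the nitro group sits on a reacting atom.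

On the right, N8 is bonded to N2, and the formal charges on N4 and N8 are gone. The product has a five-membered ring of four nitrogens and one carbon, fused to a six-membered ring. The one new bond on the drawing is N2-N8, and no atom leaves. The step drawn here, read from left to right, is an azide-tetrazole ring closure.

Now to the path. Barriers are counted from the minimum at the reactant end of the path; unless something else is named they are given in electronic energy, in the gas phase, at B3LYP-D3(BJ)/def2-SVP, and the bond orders are of Wiberg's kind, in the IAO basis and the charges are IAO charges. N2 and N8 are the two atoms to watch. In the calculation, at 1% of the stretch of the path in which the bonds change the electronic energy at B3LYP-D3(BJ)/def2-SVP in the gas phase is 14.4 kcal/mol above the minimum at the reactant end of the path, with N2-N8 at 2.45 Å (bond order 0.09).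

Where does the transition state lie? The transition state comes at 49% of the stretch of the path in which the bonds change. How far apart are N2 and N8 there? At 49% of the stretch of the path in which the bonds change the electronic energy at B3LYP-D3(BJ)/def2-SVP in the gas phase is 21.1 kcal/mol above the minimum at the reactant end of the path, with N2-N8 at 1.97 Å (bond order 0.46).

How high is the climb? The path's own figure is a barrier of 21.1 kcal/mol in electronic energy above the minimum at the reactant end of the path at B3LYP-D3(BJ)/def2-SVP in the gas phase. Beside it stands a barrier of 20.5 kcal/mol in electronic energy above the minimum at the reactant end of the path at ωB97M-V/def2-TZVP//B3LYP-D3(BJ)/def2-SVP in the gas phase.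

How far has the bond change come at the top? Judged by how far the bond change has come at the transition state, 38% (under 40% early, over 60% late), the transition state is early; the per cent of the stretch says where it lies on the way, which is another measure. And at what point on the path has N2-N8 gone halfway? N2-N8 is half changed at 60% of the stretch of the path in which the bonds change.

Stay with N2 and N8 for one more look. At 75% of the stretch of the path in which the bonds change the electronic energy at B3LYP-D3(BJ)/def2-SVP in the gas phase is 16.9 kcal/mol above the minimum at the reactant end of the path, with N2-N8 at 1.68 Å (bond order 0.81). The point at 75% of that stretch is not the path's end: its energy stands 14.4 kcal/mol above the minimum at the product end of the path. The step carries a 2.5 kcal/mol reaction energy in electronic energy between the minima at the two ends of the path at B3LYP-D3(BJ)/def2-SVP in the gas phase. On the same geometries the more reliable ωB97M-V/def2-TZVP gives this step a reaction energy of -3.4 kcal/mol. In electronic energy the step is therefore downhill, not uphill.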